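`C[C:6]#[N+:1][CH2-:3].Fc1ccc([C:2]#[CH:4])cc1>>C[C:6]1=[N:1][CH2:3][C:2](c2ccc(F)cc2)=[CH:4]1`

`C[C:6]#[N+:1][CH2-:3].CS[C:2]#[CH:4]>>CS[C:2]1=[CH:4][C:6](C)=[N:1][CH2:3]1`

One class holds both reactions shown: taken from left to right as drawn, either one is a 1,3-dipolar cycloaddition of a nitrile ylide to an alkyne.

Both the 4-fluorophenyl member and the methylthio member start from the same nitrile ylide, in which C6 carries a methyl group and a triple bond to N1, N1 bears the positive formal charge, and the methylene carbon C3, bonded to N1, bears the negative one. Its partner on the left-hand side of each reaction is a terminal alkyne, with the triple bond C4-C2 between the hydrogen-bearing carbon C4 and the substituted carbon C2. On the right-hand side of each reaction stands one neutral five-membered ring of C6, N1, C3, C2 and C4. Two bonds are new there: C6-C4 forms and C3-C2 forms. No pair of atoms loses its link, but two triple bonds are gone: C4-C2 is drawn double in the ring, the link of C6 to N1 is drawn double as well, and both formal charges have disappeared. The changed group is the substituent on C2: in the 4-fluorophenyl member a benzene ring joined to C2 through one ring carbon, with fluorine on the ring carbon opposite; in the methylthio member a sulfur atom joined to C2 and carrying a methyl group. On both sides of each reaction this group stands directly on C2, an atom whose bonds change.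

Neither kind of energy has structures of its own: structures and harmonic frequencies are those of B3LYP-D3(BJ)/def2-SVP; the four reaction energies are computed at B3LYP-D3(BJ)/def2-SVP for the gas phase; a difference of 1.0 kcal/mol or less is too close to call; above that, the lower reaction energy is the more negative or less positive one; a reaction energy is, for both members, the difference between the separate, relaxed molecules of the two sides, left-hand side subtracted from right-hand side; a molecule's zero-point-corrected energy takes in, beside the electronic energy, the energy that its harmonic vibrations keep at absolute zero. In electronic energy the reaction energy of the 4-fluorophenyl member is -94.4 kcal/mol and that of the methylthio member -97.4 kcal/mol: the methylthio member is lower in reaction energy by 3.0 kcal/mol. For the reaction energy in the zero-point-corrected energy the calculation returns -88.7 kcal/mol for the 4-fluorophenyl member and -91.4 kcal/mol for the methylthio member: a difference of 2.7 kcal/mol, and the methylthio member lies lower. Subtracting the 4-fluorophenyl member's reaction energy from the methylthio member's gives the energy of a formal exchange: the methylthio member's reaction forwards, the 4-fluorophenyl member's backwards. The step from electronic energy to the zero-point-corrected energy changes the reaction energy of the 4-fluorophenyl member by +5.7 kcal/mol and that of the methylthio member by +6.0 kcal/mol: the difference goes from -3.0 kcal/mol to -2.7 kcal/mol, a change of 0.3 kcal/mol. For this class the count runs over 330 pairs, which draw on 305 reactions: a pair's difference changes by a median of 0.1 kcal/mol, against 5.7 kcal/mol for a reaction energy alone, both as sizes; in eight pairs out of ten the change is 0.5 kcal/mol or less; ranking is possible in electronic energy for 193 pairs: in the zero-point-corrected energy the ranking comes out the same in 187, opposite in none, too close to call in 6; the pairs counted for the class include this pair. For one more pair from the class, the difference in the zero-point-corrected energy can be put equal to the one in electronic energy, a rule that is off by 0.5 kcal/mol or less eight times out of ten; the lower member stays the lower in 187 of 193 pairs that can be ranked; a difference changes by 0.1 kcal/mol in the median, a reaction energy on its own shifts by 5.7 kcal/mol: at least twice as much; the 0.5 kcal/mol reflects how the differences scatter, not how accurate the harmonic treatment is. In this pair the difference changes by 0.3 kcal/mol, within the rule's 0.5 kcal/mol; the ranking is the same both times: the methylthio member lies lower in electronic energy and in the zero-point-corrected energy.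

How often such an estimate holds was counted on some computed cases of the class; for further cases it may hold less often.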